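In the reactant `CC/[N:2]=[C:5](\C)[N:9](C(F)F)[C:6](C)=O`, an ethyl group sits on N2, a methyl group on C5, and a difluoromethyl group and an acetyl group on N9; the product is drawn as `CC[N:2](/[C:5](C)=[N:9]/C(F)F)[C:6](C)=O`. As drawn, from left to right, this step is a 1,3-shift of an acyl group between the two nitrogens of an amidine. C5 stands between the two nitrogens of the reactant, with a double bond to N2 and a single bond to N9. N9 carries three single bonds, to C5, to the carbon of the difluoromethyl group and to C6, the carbonyl carbon of the acetyl group. C6 bears the carbonyl oxygen and a methyl group, and its one bond to nitrogen runs to N9. N2 carries two substituents, C5 and the ethyl group. In the step, C6-N9 breaks and C6-N2 forms, which hands the acetyl group from one nitrogen of the amidine to the other. In the same step, C5-N2 drops to a single bond and N9-C5 rises to a double bond. N2 is now a nitrogen with three single bonds, and N9 now bears the difluoromethyl group and a double bond to C5. Barriers from the reactant at its lowest located minimum, in electronic energy, in the gas phase, on geometries optimised at B3LYP-D3(BJ)/def2-SVP. This step's barrier reads 26.6 kcal/mol at B3LYP/def2-SVP and 26.8 kcal/mol at B3LYP-D3(BJ)/def2-SVP, a move by +0.2 kcal/mol. Its class, 76 steps computed alike, has a median of -0.2 kcal/mol for that change, with eight of ten from -1.0 kcal/mol to +0.7 kcal/mol: this step lies inside that span. A small median move, -0.2 kcal/mol: the allowance is what to mind; for a next step of this class computed alike, add the class's median to its barrier at B3LYP/def2-SVP and allow 0.9 kcal/mol either way for the barrier at B3LYP-D3(BJ)/def2-SVP: the sum lay that near in eight of ten or more of the steps counted. With nothing added this step's barriers at B3LYP/def2-SVP and at B3LYP-D3(BJ)/def2-SVP lie 0.2 kcal/mol apart; the class's median added gives a sum of 26.4 kcal/mol, 0.4 kcal/mol away: within the allowance; on this step the median added makes the miss larger, not smaller. This step is not among the 76 steps counted.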